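On the azide `[N-:6]=[N+:8]=[N:3]S(=O)(=O)c1ccccc1`, N3 carries the phenylsulfonyl group, N8 sits in the middle of the chain, and N6 is the bare end. On the partner `[CH2:2]=[CH:9]C=O`, C9 carries the formyl group and C2 is the unsubstituted methylene end. The step as drawn is `O=S(=O)(c1ccccc1)[N:3]=[N+:8]=[N-:6].O=C[CH:9]=[CH2:2]>>O=C[C@H:9]1[N:6]=[N:8][N:3](S(=O)(=O)c2ccccc2)[CH2:2]1`.

As drawn, from left to right, this step is a 1,3-dipolar cycloaddition of an azide to an alkene.

N3-C2 and N6-C9 form, and the product is a five-membered ring. C2-C9 drops to a single bond. N3-N8 drops to a single bond too.

The forecaster reasoned that both partners were poor in electrons. It expected the orbitals of the two partners to match poorly, and it judged that the barrier should sit somewhat above that of an azide with an electron-rich alkene. It thought the s-cis arrangement of the formyl group would keep conjugation and add little cost. The forecaster argued that trading two pi bonds for two sigma bonds should make the step strongly downhill. It expected the lost conjugation of the enal and a pyramidal N3 in the ring to temper that a little.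

Turning to energies, energies are given in electronic energy at ωB97M-V/def2-TZVP//B3LYP-D3(BJ)/def2-SVP in the gas phase, unless something else is named, and a barrier is counted from the separated molecules. The calculation gives a barrier in electronic energy above the separated molecules at ωB97M-V/def2-TZVP//B3LYP-D3(BJ)/def2-SVP in the gas phase that comes to 16.9 kcal/mol. The blind forecast of 22.0 kcal/mol for the barrier in electronic energy above the separated molecules at ωB97M-V/def2-TZVP//B3LYP-D3(BJ)/def2-SVP in the gas phase lies 5.1 kcal/mol over the calculated value.

Zero-point energy comes in next, with a barrier in electronic energy with zero-point energy above the separated molecules at ωB97M-V/def2-TZVP//B3LYP-D3(BJ)/def2-SVP in the gas phase that comes to 18.3 kcal/mol. A chemist who thinks in enthalpy works with a barrier in enthalpy above the separated molecules at ωB97M-V/def2-TZVP//B3LYP-D3(BJ)/def2-SVP in the gas phase that comes to 17.7 kcal/mol. The move to free energy brings a barrier in free energy (harmonic, 1 atm) above the separated molecules at ωB97M-V/def2-TZVP//B3LYP-D3(BJ)/def2-SVP in the gas phase that comes to 31.6 kcal/mol.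

The treatment of low modes after Grimme gives each vibration an entropy between that of a harmonic oscillator and that of a free rotor, closer to the rotor the softer the vibration, and it leaves zero-point energy and enthalpy harmonic. With that treatment, the calculation arrives at a barrier in free energy (low modes after Grimme, 1 atm) above the separated molecules at ωB97M-V/def2-TZVP//B3LYP-D3(BJ)/def2-SVP in the gas phase that comes to 32.0 kcal/mol. A change of standard state leads to a barrier in free energy (low modes after Grimme, 1 M) above the separated molecules at ωB97M-V/def2-TZVP//B3LYP-D3(BJ)/def2-SVP in the gas phase that comes to 30.1 kcal/mol. The harmonic counterpart under that standard state is a barrier in free energy (harmonic, 1 M) above the separated molecules at ωB97M-V/def2-TZVP//B3LYP-D3(BJ)/def2-SVP in the gas phase that comes to 29.7 kcal/mol.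

That leaves where the step leads. The path ends with a reaction energy of -22.8 kcal/mol in electronic energy between the minima at the two ends of the path at ωB97M-V/def2-TZVP//B3LYP-D3(BJ)/def2-SVP in the gas phase. Its two ends also carry a reaction energy of -16.0 kcal/mol in electronic energy between the minima at the two ends of the path at B3LYP-D3(BJ)/def2-SVP in the gas phase. The separated molecules show a reaction energy of -26.8 kcal/mol in electronic energy between the separate, relaxed molecules of the two sides at ωB97M-V/def2-TZVP//B3LYP-D3(BJ)/def2-SVP in the gas phase. The blind forecast of -29.0 kcal/mol for the reaction energy in electronic energy between the separate, relaxed molecules of the two sides at ωB97M-V/def2-TZVP//B3LYP-D3(BJ)/def2-SVP in the gas phase lies 2.2 kcal/mol under the calculated value.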